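Before any energy, I look at what hangs on the reacting atoms in the drawing: `C[C:4]#[N+:2][O-:6].FC(F)(F)/[N:1]=[CH:5]/c1ccccc1>>C[C:4]1=[N:2][O:6][C@H:5](c2ccccc2)[N:1]1C(F)(F)F`. As drawn, from left to right, this step is a 1,3-dipolar cycloaddition of a nitrile oxide to an imine. The nitrile oxide brings a chain of three reacting atoms: C4, N2 and O6. A methyl group sits on C4, and it is the only substituent in that molecule. N2 has no group of its own: it is bonded to C4 by a triple bond and to O6 by a single bond. N2 bears a formal plus charge, and O6, at the other end of the chain, bears a formal minus charge. The imine brings two reacting atoms, N1 and C5, joined by a double bond. N1 carries a trifluoromethyl group, which puts three fluorines on the carbon next to that nitrogen. C5 carries a phenyl ring and one hydrogen, and it is the only reacting atom with a hydrogen on it. Two bonds form: C4-N1 joins the nitrile oxide carbon to the imine nitrogen, and O6-C5 joins the oxygen to the imine carbon. C4-N2 drops to a double bond, and N1-C5 drops to a single bond. At the saddle point the reacting atoms C4, N2, O6, C5 and N1 form a ring of five atoms. The product is a five-membered ring of two carbons, two nitrogens and one oxygen. In it C4 bears the methyl group, N1 bears the trifluoromethyl group, and C5, now a stereocentre as drawn, bears the phenyl ring and its hydrogen, while N2 and O6 carry no substituent and no formal charge. Both barriers are electronic energies in the gas phase, counted from the separated molecules, on geometries from B3LYP-D3(BJ)/def2-SVP. From B3LYP/def2-SVP to B3LYP-D3(BJ)/def2-SVP this step's barrier goes from 14.8 kcal/mol to 6.6 kcal/mol: by -8.2 kcal/mol. Of its class 50 steps are computed alike: for them that move has a median of -7.6 kcal/mol, and eight of ten lie between -9.2 kcal/mol and -5.6 kcal/mol: this step lies inside that span. In eight of ten or more of these steps the class's median, added to the barrier at B3LYP/def2-SVP, gave the barrier at B3LYP-D3(BJ)/def2-SVP to within 2.0 kcal/mol: on a next step of the class computed alike allow for that much. This step's own sum, 7.2 kcal/mol, misses its barrier at B3LYP-D3(BJ)/def2-SVP by 0.6 kcal/mol: within the allowance; taken as it is, the barrier at B3LYP/def2-SVP misses that at B3LYP-D3(BJ)/def2-SVP by 8.2 kcal/mol; this step is itself among the 50 steps counted.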